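A: Start from the drawing, `C[C@@]1(O)C[N:4]2[C@H]1[CH2:7]2`. N4 belongs to two fused rings, a three-membered one and a four-membered one. C7 is the methylene carbon of the three-membered ring, bonded to N4 and to the ring-fusion carbon. The carbon that carries the methyl and hydroxyl groups sits in the four-membered ring, not next to C7.

B: And the product?

A: `C[C@@]1(O)C[NH+:4]2[C@H]1[CH-:7]2`. H7 has moved from C7 to its neighbour N4. C7-H7 breaks and N4-H7 forms. N4 ends with a formal positive charge, C7 with a formal negative one. The three reacting atoms make a three-membered ring at the transition state.

B: What would one expect from that alone?

A: The forecaster reasoned that C7 has no group to support a carbanion. It reasoned that the charge separation would go unscreened with no medium around it. It also thought that N4, held in two small rings, would be a poorly placed acceptor for H7. The forecaster concluded that the product should lie high above the reactant, so the transition state should come toward the product side. The barrier was expected to be at the upper end for unassisted shifts of hydrogen from carbon to a neighbouring heteroatom.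

B: And the course of the path?

A: The forecaster argued that both bond changes are one motion of one atom, so neither should run apart from the other. It pictured a single saddle and would allow no intermediate plateau.

B: Then walk it. Conventions, please.

A: For the energies, barriers are counted from the minimum at the reactant end of the path; unless something else is named they are given in electronic energy, in the gas phase, at B3LYP-D3(BJ)/def2-SVP. For the bonds, bond orders are Wiberg bond orders in the IAO basis.

B: Where does H7 stand near the start of the stretch?

A: Look at its distance to N4 and its hold on C7: 2% into the stretch of the path in which the bonds change, the electronic energy at B3LYP-D3(BJ)/def2-SVP in the gas phase stands at 38.6 kcal/mol above the minimum at the reactant end of the path; N4-H7 is 1.69 Å long (bond order 0.05), C7-H7 is 1.11 Å long (0.88).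

B: Next I would look for the top.

A: The calculation puts it as follows: the transition state comes at 54% of the stretch of the path in which the bonds change. On its placement, the blind forecast that the transition state would be late holds: judged by how far the bond changes have come, the transition state is late.

B: How high is it?

A: The calculation gives a barrier of 65.7 kcal/mol in electronic energy above the minimum at the reactant end of the path at B3LYP-D3(BJ)/def2-SVP in the gas phase. On the same geometries it gives a barrier of 65.5 kcal/mol in electronic energy above the minimum at the reactant end of the path at ωB97M-V/def2-TZVP//B3LYP-D3(BJ)/def2-SVP in the gas phase.

B: Against the guess?

A: On the height, the blind forecast of 68.0 kcal/mol for the barrier in electronic energy above the minimum at the reactant end of the path at B3LYP-D3(BJ)/def2-SVP in the gas phase came out 2.3 kcal/mol too high.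

B: Now past the top. What does H7 look like between the two atoms there?

A: Look again at both distances and at the energy: 73% into the stretch of the path in which the bonds change, the electronic energy at B3LYP-D3(BJ)/def2-SVP in the gas phase stands at 63.9 kcal/mol above the minimum at the reactant end of the path; N4-H7 is 1.06 Å long (bond order 0.72), C7-H7 is 1.60 Å long (0.16).

B: Any second feature on the way?

A: On the shape, the blind forecast that the path would run in one stage holds: the path runs in one stage.

B: And the sequence of the two bonds?

A: The calculation locates the midpoints: N4-H7 is half changed at 47% of the stretch of the path in which the bonds change, and C7-H7 is half changed at 46% of that stretch. On the sequence, the blind forecast that the two bonds would change together along the path is left without a verdict here.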